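The same two molecules, `Br[c:1]1o[cH:6][cH:5][cH:4]1` and `O=C[C:8](Cl)=[CH2:7]`, stand at the start of four rival paths, and what differs between the paths is how these molecules are joined. In the five-membered ring of the bromine-bearing molecule, C1 carries the bromine and lies next to the ring oxygen, C6 lies on the opposite side of that oxygen, and C4 and C5 connect C1 to C6 along the carbon edge of the ring. In the other molecule, C7 is the methylene end of the double bond, and C8 carries the chlorine and the aldehyde group. Every path joins C1 and C6 to the two ends of C7-C8, and a new six-membered carbon ring closes, with the oxygen as its bridge. C4-C5 rises to a double bond, while C1-C4, C5-C6 and C7-C8 drop to single bonds.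

The fork lies in the pairing of the ends and in the name that each path carries. On the two meta paths, C1-C7 and C6-C8 form. On the two ortho paths, C1-C8 and C6-C7 form. Each pairing occurs in an exo and an endo form, which gives four products: exo meta leads to `O=C[C@@]1(Cl)C[C@]2(Br)C=C[C@H]1O2`, endo meta to `O=C[C@]1(Cl)C[C@]2(Br)C=C[C@H]1O2`, endo ortho to `O=C[C@@]1(Cl)C[C@H]2C=C[C@]1(Br)O2` and exo ortho to `O=C[C@@]1(Cl)C[C@@H]2C=C[C@@]1(Br)O2`. At each of the four transition states the reacting atoms form a ring of six atoms, with the aldehyde carbonyl group s-cis to the C7-C8 double bond.

For the transition states, charges are IAO charges and bond orders are Wiberg bond orders in the IAO basis, at B3LYP-D3(BJ)/def2-SVP. Three questions are open. Which of the two new bonds has come further on each path, how high is each barrier, and do the barriers separate the paths?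

The exo meta path reaches an optimised structure with 1.88 Å for C1-C7 and 2.56 Å for C6-C8 at the transition state of the exo meta path. What follows is electronic energy at ωB97M-V/def2-TZVP on geometries from B3LYP-D3(BJ)/def2-SVP in the gas phase wherever nothing else is named, with each barrier counted from the separated molecules. The calculation gives a 17.6 kcal/mol barrier in electronic energy above the separated molecules at ωB97M-V/def2-TZVP//B3LYP-D3(BJ)/def2-SVP in the gas phase on the exo meta path.

The endo meta path makes the same pair of bonds, and its optimised structure has 1.89 Å for C1-C7 and 2.57 Å for C6-C8 at the transition state of the endo meta path. This path has a 17.3 kcal/mol barrier in electronic energy above the separated molecules at ωB97M-V/def2-TZVP//B3LYP-D3(BJ)/def2-SVP in the gas phase on the endo meta path.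

Now the other pairing. The endo ortho path passes through a structure with 2.85 Å for C1-C8 and 1.85 Å for C6-C7 at the transition state of the endo ortho path. This path shows a 16.5 kcal/mol barrier in electronic energy above the separated molecules at ωB97M-V/def2-TZVP//B3LYP-D3(BJ)/def2-SVP in the gas phase on the endo ortho path.

The exo ortho path passes through a structure with 2.75 Å for C1-C8 and 1.83 Å for C6-C7 at the transition state of the exo ortho path. This path comes to an 18.0 kcal/mol barrier in electronic energy above the separated molecules at ωB97M-V/def2-TZVP//B3LYP-D3(BJ)/def2-SVP in the gas phase on the exo ortho path.

Do these four values separate the paths? Across the series, the calculation gives a range of 1.5 kcal/mol between the lowest and the highest value of the barrier in electronic energy above the separated molecules at ωB97M-V/def2-TZVP//B3LYP-D3(BJ)/def2-SVP in the gas phase in the series. The barrier in electronic energy above the separated molecules at ωB97M-V/def2-TZVP//B3LYP-D3(BJ)/def2-SVP in the gas phase of the endo ortho path and that of the endo meta path lie 0.8 kcal/mol apart, which counts as about the same. In consequence of that gap, the endo ortho path and the endo meta path lie too close to name a winner.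

The two exo paths remain to be set beside the endo ortho path. For the meta member, going from the exo meta path to the endo ortho path lowers the barrier in electronic energy above the separated molecules at ωB97M-V/def2-TZVP//B3LYP-D3(BJ)/def2-SVP in the gas phase by 1.1 kcal/mol, from 17.6 kcal/mol to 16.5 kcal/mol. For the ortho member, going from the exo ortho path to the endo ortho path lowers the barrier in electronic energy above the separated molecules at ωB97M-V/def2-TZVP//B3LYP-D3(BJ)/def2-SVP in the gas phase by 1.5 kcal/mol, from 18.0 kcal/mol to 16.5 kcal/mol.

What then sets the transition states apart? The new bonds come next. On the meta side, C1-C7 is further along than C6-C8 at the transition state of the exo meta path, and C1-C7 is further along than C6-C8 at the transition state of the endo meta path. On the ortho side, at the transition state of the endo ortho path, C1-C8 is less advanced than C6-C7, and at the transition state of the exo ortho path, C6-C7 is further along than C1-C8.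

Where on its path does each transition state stand? The transition state of the exo meta path is central, and the transition state of the endo meta path is central. The transition state of the exo ortho path is central, while the transition state of the endo ortho path is early.

What charges do the two carbons of the double bond carry on each path? The exo meta path has C7 with a charge of -0.25 e at the transition state of the exo meta path and C8 with a charge of -0.10 e. The endo meta path has C7 with a charge of -0.25 e at the transition state of the endo meta path and C8 with a charge of -0.11 e. The endo ortho path has C7 with a charge of -0.24 e at the transition state of the endo ortho path and C8 with a charge of -0.12 e. The exo ortho path has C7 with a charge of -0.25 e at the transition state of the exo ortho path and C8 with a charge of -0.12 e.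

One question concerns the four products: how do the two sides of each reaction compare in energy? In rising order of the reaction energy in electronic energy between the separate, relaxed molecules of the two sides at ωB97M-V/def2-TZVP//B3LYP-D3(BJ)/def2-SVP in the gas phase: the exo meta path, -16.5 kcal/mol, and the exo ortho path, -15.8 kcal/mol, and the endo meta path, -15.7 kcal/mol, about the same; the endo ortho path, -14.5 kcal/mol.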